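The forecaster had the drawn structures, the two bonds that change, the level and the medium in front of it, and it had none of the calculation's numbers. The step is drawn as `CC(C)c1ccc(Nc2nnc(-c3cccc4c[n:3]ccc34)c3ccccc23)cc1.[CH3:7][Br:9]>>CC(C)c1ccc(Nc2nnc(-c3cccc4c[n+:3]([CH3:7])ccc34)c3ccccc23)cc1.[Br-:9]`. N3 is a ring nitrogen of the substrate and C7 is the methyl carbon of the bromomethane. N3-C7 forms and C7-Br9 breaks, and the drawn product side carries a positive ring nitrogen beside a bromide anion. As drawn, from left to right, this step is a displacement of halide from an alkyl halide by the ring nitrogen of a pyridine-type heteroarene.

The forecaster reasoned that two neutral partners would give a cation and an anion. It reasoned that only their mutual attraction and the polarizability of the large substrate would stabilize the developing charges. The forecaster argued that this would push the barrier up. The forecaster judged that the large substituent would sit remote from N3 and impose little penalty there. It expected the extended ring system with its arylamino group to delocalize positive charge, and that should lower the barrier slightly. Bromide should also help as a good leaving group. The forecaster pictured a fairly late transition state. It reasoned that substantial charge separation would stretch C7-Br9 clearly beyond its normal length. It expected N3-C7 to be fairly short at that point. The forecaster concluded with one figure for the barrier and one distance for each changing bond.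

Turning to the calculation, what follows is free energy (low modes after Grimme, 1 atm) from OrbMol v2 in the gas phase, with each barrier counted from the complex of the two partners, wherever nothing else is named. The neural network potential OrbMol v2 was trained to reproduce ωB97M-V/def2-TZVPD; only one starting conformer was followed. The calculation assigns the step a 31.4 kcal/mol barrier. The blind forecast of 23.0 kcal/mol for the barrier lies 8.4 kcal/mol under the calculated value.

The geometry of the saddle point comes next. Bond orders are Wiberg bond orders from GFN2-xTB and charges are GFN2-xTB charges, on the potential's geometries. The three reacting atoms N3, C7 and Br9 show an angle N3-C7-Br9 of 179° at the transition state. Across the two changing bonds the transition state has a bond order of 0.41 for N3-C7 at the transition state and a bond order of 0.53 for C7-Br9. For the carbon-bromine bond, the reactant shows a C7-Br9 distance of 1.94 Å at the reactant end of the path, and the saddle point shows a C7-Br9 distance of 2.47 Å at the transition state. The forecast of 2.48 Å for C7-Br9 is 0.01 Å longer than the calculated value and counts as a hit. For the new carbon-nitrogen bond, the product shows an N3-C7 distance of 1.49 Å at the product end of the path, and the saddle point shows an N3-C7 distance of 1.91 Å at the transition state. The forecast of 2.02 Å for N3-C7 is 0.11 Å longer than the calculated value and counts as a hit.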